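Two molecules, `Fc1cccc(/[CH:5]=[S+:4]/[O-:6])c1` and `FC(F)(F)[C:3]#[CH:7]`, are the starting structures of both paths, and the paths differ in one thing: which carbon of the triple bond meets which end of the partner. What can be read off the drawings? In the first molecule, C5 holds the ring with the fluorine atom and is double-bonded to S4, S4 carries a formal positive charge, and O6 carries a formal negative one. In the second molecule, a triple bond joins C3, which holds the trifluoromethyl group, to C7, which holds a hydrogen. C5 and O6 both have to find a carbon partner, and a ring of five atoms closes: C5, S4, O6, C3 and C7.

The fork is then plain. On the substituted carbon at oxygen path, `Fc1cccc(/[CH:5]=[S+:4]/[O-:6])c1.FC(F)(F)[C:3]#[CH:7]>>Fc1cccc([C@@H:5]2[S:4][O:6][C:3](C(F)(F)F)=[CH:7]2)c1`, C5-C7 forms and O6-C3 forms. On the substituted carbon at carbon path, `Fc1cccc(/[CH:5]=[S+:4]/[O-:6])c1.FC(F)(F)[C:3]#[CH:7]>>Fc1cccc([C@@H:5]2[S:4][O:6][CH:7]=[C:3]2C(F)(F)F)c1`, C5-C3 forms and O6-C7 forms. The products are `Fc1cccc([C@H:5]2[CH:7]=[C:3](C(F)(F)F)[O:6][S:4]2)c1` and `Fc1cccc([C@@H:5]2[S:4][O:6][CH:7]=[C:3]2C(F)(F)F)c1`. In each of them, C5-S4 drops to a single bond and C7-C3 drops to a double bond. The drawings go no further than this. Does the choice of partner change the barrier, and by how much? Do the two new bonds on a path keep pace? Each of these needs a number, and each number needs a definition behind it.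

Any claim about bond change needs a measure, and here bond orders are Wiberg bond orders in the IAO basis, at B3LYP-D3(BJ)/def2-SVP. How far have the new bonds come once the reacting atoms stand in their ring of five at the transition state? Start with the pair C5-C7 and O6-C3. C5-C7 has covered 31% of the way to its product bond order at the transition state of the substituted carbon at oxygen path, and O6-C3 has covered 27% of the way to its product bond order. Now the other pair, C5-C3 and O6-C7. C5-C3 has covered 27% of the way to its product bond order at the transition state of the substituted carbon at carbon path, and O6-C7 has covered 30% of the way to its product bond order.

Shares of a bond order carry no energy, and a sceptic keeps the two questions apart. How high is each barrier? An energy needs its convention stated, and here energies are given in electronic energy at ωB97M-V/def2-TZVP//B3LYP-D3(BJ)/def2-SVP in the gas phase, unless something else is named, and a barrier is counted from the separated molecules. With that in place, the two transition states can be set side by side. Going from the substituted carbon at oxygen path to the substituted carbon at carbon path lowers the barrier in electronic energy above the separated molecules at ωB97M-V/def2-TZVP//B3LYP-D3(BJ)/def2-SVP in the gas phase by 2.4 kcal/mol, from 17.2 kcal/mol to 14.8 kcal/mol. On that count, the substituted carbon at carbon path is favoured over the substituted carbon at oxygen path, of the paths computed.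

A gap between two barriers leaves open what separates the two saddle points, and each possibility has to be asked about in turn. Does either transition state stand close to the products? The transition state is early in both paths. Do the two paths part ways in how far their new bonds have moved on average, or in how evenly the two bonds share the change? The two paths are about the same in the mean share of their change in bond order that the two forming bonds have made and the synchronicity, all at the transition state. What of the pair on the substituted carbon at carbon path: does one of its bonds run ahead of the other? O6-C7 and C5-C3 are about equally far along at the transition state of the substituted carbon at carbon path.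

The products are still to be compared. Both rings hold the same atoms, and the trifluoromethyl group sits on a different ring carbon in each. What energy separates each product from the starting molecules? The reaction energy in electronic energy between the separate, relaxed molecules of the two sides at ωB97M-V/def2-TZVP//B3LYP-D3(BJ)/def2-SVP in the gas phase on the substituted carbon at oxygen path, -56.2 kcal/mol, is higher than that on the substituted carbon at carbon path, -59.6 kcal/mol.

One question is left: how far does the gap between the barriers hang on the method? The optimised structures carry energies of their own, and these can be placed next to the figures above. The barrier in electronic energy above the separated molecules at B3LYP-D3(BJ)/def2-SVP in the gas phase on the substituted carbon at oxygen path, 8.4 kcal/mol, is higher than that on the substituted carbon at carbon path, 4.7 kcal/mol.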